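`C[C:1](=[O:2])[O:4][C@:6](C)(c1ccccc1)[CH3:8]`

Two carbons flank the oxygen O4 of this ester. The carbonyl carbon C1 carries a methyl group and the doubly bonded oxygen O2. The tertiary carbon C6 carries a phenyl ring, a methyl group and a second methyl group, C8, and one hydrogen of C8 is named H8. The step as drawn is `C[C:1](=[O:2])[O:4][C@:6](C)(c1ccccc1)[CH3:8]>>C[C:1]([OH:2])=[O:4].C[C:6](c1ccccc1)=[CH2:8]`.

The step drawn here, read from left to right, is an ester pyrolysis (syn elimination of an acid from a carboxylic or carbonic ester).

What is the starting molecule? The reactant `CC(=O)OC(C)(C)c1ccccc1` is the acetate ester of a tertiary alcohol, with the phenyl ring on the carbon that bears the ester oxygen. It has no other functional group.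

Which bonds break? Two do. C6-O4 joins the ester oxygen to the tertiary carbon, and H8-C8 joins the named hydrogen to the methyl carbon.

Which bond forms? One does: H8-O2, between that hydrogen and the oxygen drawn as the carbonyl oxygen of the ester.

How are these atoms linked at the saddle point? There the reacting atoms form a ring of six atoms: O2, C1, O4, C6, C8 and H8.

What happens to the remaining bonds? O4-C1 rises to a double bond and C1-O2 drops to a single bond. C8-C6 rises to a double bond.

What comes out? Two molecules leave the step. One is acetic acid, `C[C:1](=[O:4])[OH:2]`, in which O2 bears the former H8. The other is alpha-methylstyrene, `[CH2:8]=[C:6](C)c1ccccc1`, in which the new double bond has a methylene end at C8 and the phenyl ring and methyl group at C6.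

The geometries come from B3LYP-D3(BJ)/def2-SVP; the barriers, electronic energies in the gas phase, count from the reactant at its lowest located minimum.

The barrier of this step: 46.9 kcal/mol at M06-2X/def2-TZVP; 44.3 kcal/mol at ωB97M-V/def2-TZVP; the move, -2.6 kcal/mol. Its class, 151 steps computed alike, has a median of -2.5 kcal/mol for that change, with eight of ten from -2.8 kcal/mol to -1.5 kcal/mol: this step lies inside that span. A next step of this class computed alike: its barrier at M06-2X/def2-TZVP plus the class's median, give or take 1.0 kcal/mol, is what to expect at ωB97M-V/def2-TZVP: it held in eight of ten or more of these steps. For this step the sum is 44.4 kcal/mol and the barrier at ωB97M-V/def2-TZVP 44.3 kcal/mol: 0.1 kcal/mol apart, within the allowance; with nothing added the two barriers lie 2.6 kcal/mol apart; this step is one of the 151 steps counted.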